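Read the drawing for what sits on the reacting atoms: `CC(=O)[C:7]#[N+:3][O-:8].C[C@H](Br)[CH:2]=[O:9]>>CC(=O)[C:7]1=[N:3][O:8][C@H:2]([C@H](C)Br)[O:9]1`. On the left stands `CC(=O)[C:7]#[N+:3][O-:8]`. Its carbon C7 carries an acetyl group, so a ketone carbonyl is joined directly to the carbon end of the C7-N3 triple bond. Behind N3 sits O8, and the drawing puts a formal plus charge on N3 and a formal minus charge on O8. The other molecule is the aldehyde `C[C@H](Br)[CH:2]=[O:9]`. Its carbon C2 carries one hydrogen and is double-bonded to O9. The neighbouring carbon on C2 is a stereocentre bearing a bromine, a methyl group and a hydrogen, so the bromine sits one carbon away from the reacting atoms and not on any of them.

The step drawn here, read from left to right, is a 1,3-dipolar cycloaddition of a nitrile oxide to a carbonyl group.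

Two bonds form. The new bond C7-O9 joins the carbon that bears the acetyl group to the aldehyde oxygen. The new bond O8-C2 joins the oxygen of the nitrile oxide to the aldehyde carbon. O9-C2 drops to a single bond. C7-N3, drawn triple on the left, is drawn double on the right. The product carries no formal charges on N3 or O8, so the plus and the minus of the starting drawing have gone. Walking round the product from C7 leads to N3, then O8, then C2, then O9 and back to C7, so the product holds a five-membered ring.

The groups stay where they were. The acetyl group is still on C7, now on a ring carbon that is double-bonded to N3 and single-bonded to O9. C2 now has two ring oxygens, O8 and O9, along with its hydrogen and the carbon that carries the bromine and the methyl group. The product is drawn with a defined configuration at C2, and the bromine-bearing carbon is drawn as a stereocentre on both sides of the arrow. Every atom of both molecules ends up in the product, and nothing is lost along the way.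

A bond's progress is the share made of its change in Wiberg bond order from end to end of the path; the energies, electronic, in the gas phase, at B3LYP-D3(BJ)/def2-SVP, count from the complex of the two partners. The step has a barrier of 16.0 kcal/mol and a reaction energy of -22.7 kcal/mol. The saddle point has C7-O9 at 1.93 Å (bond order 0.33) and O8-C2 at 2.14 Å (bond order 0.29). The 72 steps of its class, computed alike, have a median of 30% for how far the two forming bonds have come at the saddle point, and eight of ten lie between 27% and 31%; here it is 31% on the mean: this step lies at the upper edge of that span, within a point of its end. Cut in two at their median reaction energy, -27.9 kcal/mol, these steps stand so: the more downhill half has its saddle points at a median of 29%, the other half at 30%: within a point of each other: in this class the two halves do not part; this step is of the less downhill half. The 167 classes computed alike, cut in three by their median reaction energies: in the most downhill third (-107.9 kcal/mol to -35.0 kcal/mol) the classes' saddle points lie at a median of 26%, in the middle third at 39%, in the third at the uphill end (-7.8 kcal/mol to +38.4 kcal/mol) at 51%; this step's class, at -27.9 kcal/mol, is of the middle third; for related steps textbooks know this direction, the more downhill the earlier the saddle point, as the Hammond postulate. A next step of this step's class has 3 points to allow for around the class's median: eight of ten or more of its steps keep within that. On the same geometries the more reliable ωB97M-V/def2-TZVP gives this step a reaction energy of -31.9 kcal/mol. At ωB97M-V/def2-TZVP the median reaction energy for this step's class would be about -38 kcal/mol in place of -27.9 kcal/mol.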